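Look at what sits around the reacting atoms in `C/C(c1ccncc1)=[C:2]1\[CH2:8][C:1](=O)[O:5]1>>CC(c1ccncc1)=[C:2]=[CH2:8].O=[C:1]=[O:5]`. The reactant holds a four-membered lactone ring. In that ring, C2 is joined to O5 and to the methylene C8, while C1 carries the carbonyl oxygen. Outside the ring, C2 is double-bonded to a carbon bearing a methyl group and a pyridyl ring. What has to change? The bonds C8-C1 and O5-C2 break, C8-C2 gains double-bond character and C1-O5 rises to a double bond. As drawn, from left to right, this step is a loss of carbon dioxide from a 4-alkylidene beta-lactone to an allene.

What would you expect from the structures alone? The forecaster reasoned that opening the small ring should help. It thought that two sigma bonds breaking at once would cost energy, with the allene still twisted and the carbon dioxide still bent at the saddle point. The forecaster argued that the methyl and aryl groups should support some positive character at C2, though the pyridyl ring would help only modestly. It expected the opening of the ring and the very stable carbon dioxide to favour the products strongly. It reasoned that the less stable allene should push back, and that the step should end downhill on balance.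

So what does "the barrier" mean here? Barriers are counted from the reactant at its lowest located minimum; unless something else is named they are given in electronic energy, in the gas phase, at ωB97M-V/def2-TZVP//B3LYP-D3(BJ)/def2-SVP. On that footing, the calculation reaches a barrier of 53.8 kcal/mol in electronic energy above the reactant at its lowest located minimum at ωB97M-V/def2-TZVP//B3LYP-D3(BJ)/def2-SVP in the gas phase. The blind forecast of 32.0 kcal/mol for the barrier in electronic energy above the reactant at its lowest located minimum at ωB97M-V/def2-TZVP//B3LYP-D3(BJ)/def2-SVP in the gas phase came out 21.8 kcal/mol too low.

Now walk through the kinds of energy. Next in line stands a barrier of 50.8 kcal/mol in electronic energy with zero-point energy above the reactant at its lowest located minimum at ωB97M-V/def2-TZVP//B3LYP-D3(BJ)/def2-SVP in the gas phase. The enthalpy of activation is the heat that must go in at constant pressure to carry the reactant to the saddle point. For this step you get a barrier of 51.2 kcal/mol in enthalpy above the reactant at its lowest located minimum at ωB97M-V/def2-TZVP//B3LYP-D3(BJ)/def2-SVP in the gas phase. Then comes a barrier of 49.6 kcal/mol in free energy (harmonic, 1 atm) above the reactant at its lowest located minimum at ωB97M-V/def2-TZVP//B3LYP-D3(BJ)/def2-SVP in the gas phase. The treatment of the low modes takes you to a barrier of 50.1 kcal/mol in free energy (low modes after Grimme, 1 atm) above the reactant at its lowest located minimum at ωB97M-V/def2-TZVP//B3LYP-D3(BJ)/def2-SVP in the gas phase. The standard state comes last, and there you find a barrier of 50.1 kcal/mol in free energy (low modes after Grimme, 1 M) above the reactant at its lowest located minimum at ωB97M-V/def2-TZVP//B3LYP-D3(BJ)/def2-SVP in the gas phase.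

What happens when you keep the geometries and swap the functional? Keeping the structures of the saddle point and of the minima on both sides as B3LYP-D3(BJ)/def2-SVP gave them, the barrier in electronic energy above the reactant at its lowest located minimum in the gas phase is 49.7 kcal/mol at B3LYP-D3(BJ)/def2-SVP, 52.2 kcal/mol at PBE0-D3(BJ)/def2-TZVP, 53.6 kcal/mol at ωB97X-D/def2-TZVP and 53.8 kcal/mol at ωB97M-V/def2-TZVP. Step by step, going from B3LYP-D3(BJ)/def2-SVP to PBE0-D3(BJ)/def2-TZVP//B3LYP-D3(BJ)/def2-SVP, in electronic energy in the gas phase, raises the barrier, counted from the reactant at its lowest located minimum, by 2.5 kcal/mol. In the same way, going from B3LYP-D3(BJ)/def2-SVP to ωB97X-D/def2-TZVP//B3LYP-D3(BJ)/def2-SVP, in electronic energy in the gas phase, raises the barrier, counted from the reactant at its lowest located minimum, by 3.9 kcal/mol.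

And a continuum around the molecule? Going from the gas phase to a conductor-like polarizable continuum model of acetonitrile at B3LYP-D3(BJ)/def2-SVP, in electronic energy, lowers the barrier, counted from the reactant at its lowest located minimum, by 2.8 kcal/mol. Swap the model, and going from the gas phase to the SMD (solvation model based on density) continuum model of acetonitrile at B3LYP-D3(BJ)/def2-SVP, in electronic energy, lowers the barrier, counted from the reactant at its lowest located minimum, by 2.3 kcal/mol. Take the other solvent, and going from the gas phase to a conductor-like polarizable continuum model of toluene at B3LYP-D3(BJ)/def2-SVP, in electronic energy, lowers the barrier, counted from the reactant at its lowest located minimum, by 1.4 kcal/mol. With its second model, going from the gas phase to the SMD (solvation model based on density) continuum model of toluene at B3LYP-D3(BJ)/def2-SVP, in electronic energy, moves the barrier, counted from the reactant at its lowest located minimum, by 1.0 kcal/mol, which counts as about the same.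

Where does the step lead? The path has a reaction energy in electronic energy between the minima at the two ends of the path at ωB97M-V/def2-TZVP//B3LYP-D3(BJ)/def2-SVP in the gas phase that comes to -1.7 kcal/mol. The step also has a reaction energy in electronic energy between the separate, relaxed molecules of the two sides at ωB97M-V/def2-TZVP//B3LYP-D3(BJ)/def2-SVP in the gas phase that comes to 0.1 kcal/mol. The blind forecast of -12.0 kcal/mol for the reaction energy in electronic energy between the separate, relaxed molecules of the two sides at ωB97M-V/def2-TZVP//B3LYP-D3(BJ)/def2-SVP in the gas phase came out 12.1 kcal/mol too low.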